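`CC[C@:2]1(C2OCCO2)[CH2:1][C:7](=O)[O:5]1`

Which bonds have to be made and which broken among C1, C2, O5 and C7? Read them off the drawing: `CC[C@:2]1(C2OCCO2)[CH2:1][C:7](=O)[O:5]1>>CC[C:2](C1OCCO1)=[O:5].O=[C:7]=[CH2:1]`. As drawn, from left to right, this step is a [2+2] cycloreversion of a beta-lactone to a ketene and a carbonyl compound.

Start on the left, with the reactant `CC[C@:2]1(C2OCCO2)[CH2:1][C:7](=O)[O:5]1`. What kind of molecule do you see? A cyclic ester built on a four-membered ring. Its ring runs from C1 to C2, on to O5, then to C7 and back to C1. C7 is the ester's carbonyl carbon, O5 is the ester's ring oxygen, and C1 is a methylene carbon with two hydrogens. What sits at C2? An ethyl group and a dioxolane ring, joined through the carbon that lies between the two oxygens of that ring. C2 is also a stereocentre, drawn with a defined configuration.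

Now the right side. Which bonds are gone? C1-C2 breaks, and O5-C7 breaks. Which bonds are new on the product side? C1-C7 rises to a double bond, and C2-O5 rises to a double bond. Where do the atoms end up? C1 and C7 make up the ketene `[CH2:1]=[C:7]=O`, with C1 as its methylene end. C2 and O5 make up the carbonyl group of the ketone `CC[C:2](=[O:5])C1OCCO1`, and C2 is a stereocentre no longer.

Both reaction energies are differences between the separate, relaxed molecules of the two sides, product side less reactant side; everything here is at B3LYP-D3(BJ)/def2-SVP in the gas phase, the geometries and harmonic frequencies too; in this class one molecule becomes two. A correction of -5.6 kcal/mol leads from this step's reaction energy of 33.3 kcal/mol in electronic energy to 27.7 kcal/mol with zero-point energy. Every vibration keeps some energy even at absolute zero, its zero-point energy; one molecule ends as two, so some vibrations have turned into free motion, and the product side holds less zero-point energy. For the 8,144 computed steps of whatever class in which one molecule becomes two, the largest with 24 non-hydrogen atoms, the correction has a median of -3.8 kcal/mol, and four in five lie between -5.0 kcal/mol and -2.4 kcal/mol; where no class is known, take 3.8 kcal/mol off the electronic reaction energy and keep a margin of 1.4 kcal/mol. In this class by itself 167 steps are counted: a median correction of -5.1 kcal/mol, with four in five from -5.8 kcal/mol to -4.6 kcal/mol; the step told here stands inside that range. On a further step of the class the estimate of the reaction energy with zero-point energy is its electronic reaction energy less 5.1 kcal/mol, give or take 0.7 kcal/mol, as far as that range reaches from the median; such a margin covers the correction alone and says nothing of how accurate either reaction energy is. This step by the coarser rule: 29.5 kcal/mol, against 27.7 kcal/mol from the calculation, a gap of 1.8 kcal/mol, outside that rule's margin of 1.4 kcal/mol. With the class known, 33.3 kcal/mol less 5.1 kcal/mol comes to 28.2 kcal/mol, which leaves 0.5 kcal/mol to the computed 27.7 kcal/mol, inside the class's margin of 0.7 kcal/mol; on this step the class's rule is the closer of the two.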